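Which bonds change in `C[Si:4](C)(C)[N:1](c1cccc(Cl)c1)[CH:3]=[O:9]>>C[Si:4](C)(C)[O:9]/[CH:3]=[N:1]/c1cccc(Cl)c1`, and how far does the barrier of this step differ between two kinds of calculation? The reactant is a formamide with three groups on its nitrogen N1: a trimethylsilyl group attached through Si4, a phenyl ring with a chlorine at the meta position, and the formyl carbon C3. C3 bears one hydrogen and a double bond to O9, the only oxygen in the molecule. Si4 bears three methyl groups besides N1. Every atom is drawn with zero formal charge, and reactant and product contain the same atoms, so the step turns one molecule into its isomer. The step drawn here, read from left to right, is a 1,3-shift of a silyl group from nitrogen to oxygen.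

Silicon is the atom that changes its neighbour: Si4-N1 breaks and the new bond Si4-O9 forms. The two bonds of the chain between these atoms change their order: N1-C3 rises to a double bond, and C3-O9 drops to a single bond. The three methyl groups remain on Si4, the hydrogen remains on C3, and the chlorinated phenyl ring remains on N1; none of these bonds is among those that change. The product is a silyl imidate, in which O9 now bears silicon and C3 through single bonds, while N1 bears only C3 and the phenyl ring.

On geometries from B3LYP-D3(BJ)/def2-SVP throughout: electronic energies in the gas phase, with barriers from the reactant at its lowest located minimum. At M06-2X/def2-TZVP this step's barrier is 19.7 kcal/mol, at ωB97M-V/def2-TZVP 18.6 kcal/mol: a move by -1.1 kcal/mol. Over 77 steps of the class, computed alike, that change has a median of -1.3 kcal/mol; its middle eight tenths run from -1.7 kcal/mol to -0.8 kcal/mol: this step lies inside that span. The barrier at M06-2X/def2-TZVP with the class's median added came within 0.5 kcal/mol of the barrier at ωB97M-V/def2-TZVP in eight of ten or more of these steps: allow for as much on a next step of the class. Held against this step: the sum, 18.4 kcal/mol, lies 0.2 kcal/mol from the barrier at ωB97M-V/def2-TZVP, 18.6 kcal/mol: inside the allowance.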